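How high is the barrier of this step, when one saddle point can be quoted as several different numbers?

Let us read the drawing: `C[Si](C)(C)C[C:7](=[CH2:5])[CH2:8][O:4][S@:1](C)=O>>C[Si](C)(C)C[C:7]([CH2:5][S@@:1](C)(=O)=[O:4])=[CH2:8]`. C7 bears the trimethylsilylmethyl group, and its two neighbours are the methylene carbons C5 and C8. C8 carries O4, O4 is bonded to S1, and S1 bears a methyl group and a second oxygen. As drawn, C5-S1 forms and C8-O4 breaks. C5-C7 drops to a single bond, C7-C8 rises to a double bond, and O4-S1 rises to a double bond. At the transition state the atoms S1, O4, C8, C7 and C5 form a ring of five atoms.

As drawn, from left to right, this step is a [2,3] rearrangement of an allyl sulfinate to an allyl sulfone.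

The forecaster pictured one concerted event with partial positive charge on the allyl termini C5 and C8. It reasoned that the group on C7 should loosen the breaking carbon-oxygen bond only slightly. The methyl on sulfur should be a passive spectator. For the balance of the step, the forecaster reasoned that the sulfone would gain from two strong sulfur-oxygen double bonds and a new carbon-sulfur bond. The alkene would merely shift its position. It concluded that the step should be clearly downhill.

Now we need a convention for the count: unless something else is named, an energy here is an electronic energy at ωB97M-V/def2-TZVP on geometries from B3LYP-D3(BJ)/def2-SVP in the gas phase, and a barrier is counted from the reactant at its lowest located minimum. The calculation arrives at a barrier of 36.8 kcal/mol in electronic energy above the reactant at its lowest located minimum at ωB97M-V/def2-TZVP//B3LYP-D3(BJ)/def2-SVP in the gas phase. On the height of the climb, the blind forecast of 27.0 kcal/mol for the barrier in electronic energy above the reactant at its lowest located minimum at ωB97M-V/def2-TZVP//B3LYP-D3(BJ)/def2-SVP in the gas phase was 9.8 kcal/mol too low.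

That was the bare electronic energy, so let us go on from it. Zero-point energy is the vibrational energy that a molecule keeps even in its lowest vibrational state. With this term included, the saddle point stands at a barrier of 35.9 kcal/mol in electronic energy with zero-point energy above the reactant at its lowest located minimum at ωB97M-V/def2-TZVP//B3LYP-D3(BJ)/def2-SVP in the gas phase. The next kind of energy brings a barrier of 35.4 kcal/mol in enthalpy above the reactant at its lowest located minimum at ωB97M-V/def2-TZVP//B3LYP-D3(BJ)/def2-SVP in the gas phase. Moving on, we reach a barrier of 37.4 kcal/mol in free energy (harmonic, 1 atm) above the reactant at its lowest located minimum at ωB97M-V/def2-TZVP//B3LYP-D3(BJ)/def2-SVP in the gas phase. Treating the low modes differently leads to a barrier of 36.7 kcal/mol in free energy (low modes after Grimme, 1 atm) above the reactant at its lowest located minimum at ωB97M-V/def2-TZVP//B3LYP-D3(BJ)/def2-SVP in the gas phase. A change of standard state brings a barrier of 37.4 kcal/mol in free energy (harmonic, 1 M) above the reactant at its lowest located minimum at ωB97M-V/def2-TZVP//B3LYP-D3(BJ)/def2-SVP in the gas phase. Its counterpart with the treated low modes is a barrier of 36.7 kcal/mol in free energy (low modes after Grimme, 1 M) above the reactant at its lowest located minimum at ωB97M-V/def2-TZVP//B3LYP-D3(BJ)/def2-SVP in the gas phase.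

Where does the count start? A second starting point is the minimum at the reactant end of the path, and counted from it the climb is a barrier of 36.8 kcal/mol in electronic energy above the minimum at the reactant end of the path at ωB97M-V/def2-TZVP//B3LYP-D3(BJ)/def2-SVP in the gas phase.

Last comes where the step leads. The path ends with a -6.5 kcal/mol reaction energy in electronic energy between the minima at the two ends of the path at ωB97M-V/def2-TZVP//B3LYP-D3(BJ)/def2-SVP in the gas phase. The geometry method gives an 8.6 kcal/mol reaction energy in electronic energy between the minima at the two ends of the path at B3LYP-D3(BJ)/def2-SVP in the gas phase. The two sides show a -13.0 kcal/mol reaction energy in electronic energy between the separate, relaxed molecules of the two sides at ωB97M-V/def2-TZVP//B3LYP-D3(BJ)/def2-SVP in the gas phase. The blind forecast of -21.0 kcal/mol for the reaction energy in electronic energy between the separate, relaxed molecules of the two sides at ωB97M-V/def2-TZVP//B3LYP-D3(BJ)/def2-SVP in the gas phase was 8.0 kcal/mol too low.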